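`COC(=O)[C:3]1=[C:8](c2ncco2)[O:1][C:2](=[O:5])[C:7]1=[O:10]`

A: The central ring of the reactant has five members. C3 carries the ester group and C8 the oxazolyl group, while C2 and C7 each carry a carbonyl oxygen, O5 and O10. The reaction as drawn is `COC(=O)[C:3]1=[C:8](c2ncco2)[O:1][C:2](=[O:5])[C:7]1=[O:10]>>COC(=O)[C:3]([C:8](c1ncco1)=[O:1])=[C:7]=[O:10].[C-:2]#[O+:5]`.

B: Which bonds have to go?

A: O1-C2 breaks and C2-C7 breaks, and C2 leaves with O5. In the drawn product, O1-C8 rises to a double bond, C7-C3 rises to a double bond, C2-O5 rises to a triple bond and C3-C8 drops to a single bond.

As drawn, from left to right, this step is a loss of carbon monoxide from a furan-2,3-dione to an alpha-oxoketene.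

B: How high should the climb be, judging from the structures alone?

A: The forecaster reasoned that both partial bonds had to be present in one organised transition state. It expected the conjugated product and the very stable carbon monoxide to pull the saddle down.

B: And the balance of the whole step?

A: The forecaster argued that the two broken sigma bonds would be offset by the carbon-oxygen triple bond, the ketene and new conjugation. It judged that the electronic balance would stay uphill, because it mistakenly counted strong carbonyl bonds as lost, when in fact C7-O10 stays double and C2-O5 becomes triple.

B: Then let us turn to the calculation.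

A: What follows is electronic energy at ωB97M-V/def2-TZVP on geometries from B3LYP-D3(BJ)/def2-SVP in the gas phase wherever nothing else is named, with each barrier counted from the reactant at its lowest located minimum. The step has a barrier in electronic energy above the reactant at its lowest located minimum at ωB97M-V/def2-TZVP//B3LYP-D3(BJ)/def2-SVP in the gas phase that comes to 25.8 kcal/mol. The blind forecast of 32.0 kcal/mol for the barrier in electronic energy above the reactant at its lowest located minimum at ωB97M-V/def2-TZVP//B3LYP-D3(BJ)/def2-SVP in the gas phase came out 6.2 kcal/mol too high.

B: Take that through the kinds of energy, beginning with the zero-point term.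

A: With it, the step shows a barrier in electronic energy with zero-point energy above the reactant at its lowest located minimum at ωB97M-V/def2-TZVP//B3LYP-D3(BJ)/def2-SVP in the gas phase that comes to 23.1 kcal/mol. Enthalpy then gives a barrier in enthalpy above the reactant at its lowest located minimum at ωB97M-V/def2-TZVP//B3LYP-D3(BJ)/def2-SVP in the gas phase that comes to 23.7 kcal/mol.

B: What is the free energy of activation, strictly speaking?

A: It is the height of the saddle point above the starting point, thermal terms included, that enters a rate constant. The first form here is a barrier in free energy (harmonic, 1 atm) above the reactant at its lowest located minimum at ωB97M-V/def2-TZVP//B3LYP-D3(BJ)/def2-SVP in the gas phase that comes to 22.3 kcal/mol. The low-mode treatment shows a barrier in free energy (low modes after Grimme, 1 atm) above the reactant at its lowest located minimum at ωB97M-V/def2-TZVP//B3LYP-D3(BJ)/def2-SVP in the gas phase that comes to 22.5 kcal/mol.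

B: And the standard state?

A: That change leaves us with a barrier in free energy (harmonic, 1 M) above the reactant at its lowest located minimum at ωB97M-V/def2-TZVP//B3LYP-D3(BJ)/def2-SVP in the gas phase that comes to 22.3 kcal/mol. Beside it stands a barrier in free energy (low modes after Grimme, 1 M) above the reactant at its lowest located minimum at ωB97M-V/def2-TZVP//B3LYP-D3(BJ)/def2-SVP in the gas phase that comes to 22.5 kcal/mol.

B: Keep the geometries and change the method.

A: On the geometries optimised at B3LYP-D3(BJ)/def2-SVP, the saddle point's and those of the minima on both sides, the barrier in electronic energy above the reactant at its lowest located minimum in the gas phase comes to 27.4 kcal/mol at B3LYP-D3(BJ)/def2-SVP, 25.4 kcal/mol at M06-2X/6-311+G(d,p), 28.6 kcal/mol at M06-2X/6-31G(d), 30.9 kcal/mol at PBE0-D3(BJ)/def2-TZVP and 25.8 kcal/mol at ωB97M-V/def2-TZVP.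

B: Measured from the starting method, what are the shifts?

A: In one case, in electronic energy in the gas phase, the change from B3LYP-D3(BJ)/def2-SVP to M06-2X/6-311+G(d,p)//B3LYP-D3(BJ)/def2-SVP lowers the barrier, counted from the reactant at its lowest located minimum, by 2.1 kcal/mol. In the other direction, in electronic energy in the gas phase, the change from B3LYP-D3(BJ)/def2-SVP to M06-2X/6-31G(d)//B3LYP-D3(BJ)/def2-SVP raises the barrier, counted from the reactant at its lowest located minimum, by 1.2 kcal/mol. A third case runs the same way: in electronic energy in the gas phase, the change from B3LYP-D3(BJ)/def2-SVP to PBE0-D3(BJ)/def2-TZVP//B3LYP-D3(BJ)/def2-SVP raises the barrier, counted from the reactant at its lowest located minimum, by 3.5 kcal/mol.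

B: Where does the step lead?

A: The path ends with a reaction energy in electronic energy between the minima at the two ends of the path at ωB97M-V/def2-TZVP//B3LYP-D3(BJ)/def2-SVP in the gas phase that comes to 7.4 kcal/mol. The geometry's own method shows a reaction energy in electronic energy between the minima at the two ends of the path at B3LYP-D3(BJ)/def2-SVP in the gas phase that comes to 15.0 kcal/mol. The products apart show a reaction energy in electronic energy between the separate, relaxed molecules of the two sides at ωB97M-V/def2-TZVP//B3LYP-D3(BJ)/def2-SVP in the gas phase that comes to 9.8 kcal/mol. The blind forecast of 8.0 kcal/mol for the reaction energy in electronic energy between the separate, relaxed molecules of the two sides at ωB97M-V/def2-TZVP//B3LYP-D3(BJ)/def2-SVP in the gas phase came out 1.8 kcal/mol too low, which counts as a hit.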